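Here is the step on the board, and for now the drawing is all you have: `Cl[C:5]([CH:4]=[C:6]=[O:1])=[O:2].C[C:9](c1ccoc1)=[O:3]>>C[C@:9]1(c2ccoc2)[O:2][C:5](Cl)=[CH:4][C:6](=[O:1])[O:3]1`.

On seeing the structures, the forecaster thought that the ketene carbon C6 should be strongly electrophilic. The chlorine of the chlorocarbonyl group should sharpen that by withdrawing electron density.

The step drawn here, read from left to right, is a [4+2] cycloaddition of an alpha-oxoketene with a carbonyl compound to a 1,3-dioxin-4-one. Partner A is `[O:1]=[C:6]=[CH:4][C:5](=[O:2])Cl`, which bears O1, O2, C4, C5 and C6, and partner B is `C[C:9](=[O:3])c1ccoc1`, which bears O3 and C9. Read the drawing with me: O2 is the acyl oxygen on C5, C6 is the central carbon of the ketene, and C9 and O3 are the carbonyl group of the ketone, with a methyl group and a furan ring on C9. Two new bonds have to form: C6-O3 and O2-C9. The product holds a six-membered ring.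

What would you do with only this much? Which bond gets going first? The forecaster expected O3 to be the natural nucleophile for C6. It reasoned that C6-O3 would be well on its way at the transition state. The forecaster judged O2 to be an oxygen of only modest nucleophilicity. C9 was thought to be deactivated by conjugation with the furan ring. So O2-C9 should stay long at the transition state and should close mostly afterwards.

And the barrier, how high might it be? The forecaster reasoned that the electrophilic ketene and the closing of a six-membered ring should hold the barrier down. It expected the weaker nucleophilicity of a conjugated ketone oxygen to push the barrier up again, but the premise that conjugation weakens this oxygen is probably mistaken, since the furan ring donates electron density to it.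

What about the look of the transition state? The forecaster reasoned that one advanced bond beside one unformed bond would average out to a central transition state.

Now open the calculation. Take the bond that C6 is making: the optimised saddle point has a C6-O3 distance of 1.70 Å at the transition state. The forecast of 1.80 Å for C6-O3 was 0.10 Å too long, which counts as a hit. Now the bond from O2 to C9: the same structure has an O2-C9 distance of 2.35 Å. The forecast of 2.35 Å for O2-C9 was exactly right, which counts as a hit. For comparison, you can set beside these the finished ring of the product, with an O2-C9 distance of 1.46 Å at the product end of the path and a C6-O3 distance of 1.39 Å.

Next you want to know what reaching that geometry costs. Unless something else is named, an energy here is an electronic energy at B3LYP-D3(BJ)/def2-SVP in the gas phase, and a barrier is counted from the separated molecules. Take the overall balance of the step: the calculation arrives at a reaction energy in electronic energy between the separate, relaxed molecules of the two sides at B3LYP-D3(BJ)/def2-SVP in the gas phase that comes to -16.4 kcal/mol. What is the climb to the saddle point? The two partners first meet in a complex, and the climb out of it is a barrier of 5.5 kcal/mol in electronic energy above the complex of the two partners at B3LYP-D3(BJ)/def2-SVP in the gas phase. Counted from the complex of the two partners the barrier in electronic energy at B3LYP-D3(BJ)/def2-SVP in the gas phase is 7.4 kcal/mol higher than counted from the separated molecules. Keep basis-set superposition in mind: with a double-zeta basis, partners that sit close use each other's basis functions, so the complex and the saddle point both come out a few kcal/mol too low relative to the separated molecules. Go back to the separated molecules and you find a barrier of -1.9 kcal/mol in electronic energy above the separated molecules at B3LYP-D3(BJ)/def2-SVP in the gas phase. The blind forecast of 17.0 kcal/mol for the barrier in electronic energy above the separated molecules at B3LYP-D3(BJ)/def2-SVP in the gas phase was 18.9 kcal/mol too high. The minus sign means that the saddle point lies below the separated molecules, which first bind to the complex.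

What does each partner pay to reach the saddle point? Partner A needs an electronic distortion energy of partner A of 23.4 kcal/mol at B3LYP-D3(BJ)/def2-SVP in the gas phase. Partner B needs an electronic distortion energy of partner B of 4.4 kcal/mol at B3LYP-D3(BJ)/def2-SVP in the gas phase. Against these two costs stands an electronic interaction energy of -29.7 kcal/mol between the two distorted partners at the transition state at B3LYP-D3(BJ)/def2-SVP in the gas phase.

Which pair of frontier orbitals lies nearer in energy? Partner A brings the HOMO of partner A at -7.9 eV at B3LYP-D3(BJ)/def2-SVP and the LUMO of partner A at -2.4 eV at B3LYP-D3(BJ)/def2-SVP. Partner B brings the HOMO of partner B at -6.8 eV at B3LYP-D3(BJ)/def2-SVP and the LUMO of partner B at -1.3 eV at B3LYP-D3(BJ)/def2-SVP. The gap from the HOMO of partner A to the LUMO of partner B at B3LYP-D3(BJ)/def2-SVP, 6.6 eV, is larger than the gap from the HOMO of partner B to the LUMO of partner A at B3LYP-D3(BJ)/def2-SVP, 4.4 eV.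

Now for charge and bonding at the saddle point. Charges are IAO charges and bond orders are Wiberg bond orders in the IAO basis. Across the pair, partner A has taken up 0.33 e of charge at the transition state, and partner B has given up 0.33 e of charge at the transition state.

How far have the new bonds come? The structure shows a bond order of 0.51 for C6-O3 at the transition state and a bond order of 0.09 for O2-C9. The neighbouring bonds have their own values: a bond order of 1.68 for O2-C5, a bond order of 1.26 for C5-C4 and a bond order of 1.51 for C9-O3. C6-O3 has made 52% of its change in bond order, and O2-C9 has made 10% of its change in bond order. The two forming bonds have made 31% of their change in bond order on average. The blind forecast that the transition state would be central does not hold: this is an early transition state.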